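Student: Where on the path does this allyl cyanate reach its top, and what do the two bonds at the ends of the chain look like there?

Let us begin with what the drawing tells us. The reactant is `Brc1ccc(/[CH:4]=[CH:9]/[CH2:3][O:6][C:2]#[N:8])cc1`. A benzene ring with a bromine opposite the side chain is attached to C4. C4 is doubly bonded to C9, C9 carries the methylene carbon C3, and C3 is bonded to O6. O6 in turn bears C2, which is triply bonded to the terminal N8. The product is `Brc1ccc([C@@H:4]([N:8]=[C:2]=[O:6])[CH:9]=[CH2:3])cc1`. There N8 sits on C4, which still bears the aryl ring, and the vinyl group is made of C9 and C3. So N8-C4 forms and O6-C3 breaks. C3-C9 rises to a double bond, C9-C4 drops to a single bond, C2-O6 rises to a double bond, and the triple bond N8-C2 becomes a double bond. The reacting atoms form a ring of six atoms at the transition state.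

What would one expect from the structures alone? The forecaster reasoned that this ring of shifting bonds should pass over one saddle point with no intermediate. It reasoned that positive charge would build on the allylic carbons as the carbon-oxygen bond stretched, and that the aryl ring on C4 would spread this charge. The forecaster thought that the leaving group could carry negative charge, so the breaking bond was expected to run before the forming one. The forecaster judged that a strongly downhill reaction would pull the top toward the reactant side, but that the amount of bond reorganisation would keep it near the middle. The forecaster argued that the intrinsic barrier would be low and that the benzylic position should lower it further.

Now we walk along the path. Two conventions come before the numbers: what follows is electronic energy at B3LYP-D3(BJ)/def2-SVP in the gas phase wherever nothing else is named, with each barrier counted from the minimum at the reactant end of the path, and the bond orders are of Wiberg's kind, in the IAO basis.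

Look at the top of the path, and there at the two ends of the chain, where O6 leaves C3 and N8 faces C4. In the calculation, 32% into the stretch of the path in which the bonds change, the electronic energy at B3LYP-D3(BJ)/def2-SVP in the gas phase stands at 13.0 kcal/mol above the minimum at the reactant end of the path; N8-C4 is 2.52 Å long (bond order 0.15), O6-C3 is 2.10 Å long (0.30). The climb to this point is a barrier in electronic energy above the minimum at the reactant end of the path at B3LYP-D3(BJ)/def2-SVP in the gas phase that comes to 13.0 kcal/mol. A single-point energy on the same geometry yields a barrier in electronic energy above the minimum at the reactant end of the path at ωB97M-V/def2-TZVP//B3LYP-D3(BJ)/def2-SVP in the gas phase that comes to 18.1 kcal/mol. On the height, the blind forecast of 22.0 kcal/mol for the barrier in electronic energy above the minimum at the reactant end of the path at B3LYP-D3(BJ)/def2-SVP in the gas phase lies 9.0 kcal/mol over the calculated value.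

That also answers where the top lies. The blind forecast that the transition state would be central holds: judged by how far the bond changes have come, the transition state is central.

Next, move on toward the product end and watch the same two distances again. The computed path shows that 75% into the stretch of the path in which the bonds change, the electronic energy at B3LYP-D3(BJ)/def2-SVP in the gas phase stands at 1.5 kcal/mol above the minimum at the reactant end of the path; N8-C4 is 1.86 Å long (bond order 0.61), O6-C3 is 2.63 Å long (0.04).

How do the two bonds share the journey? As for their sequence, the blind forecast that O6-C3 would change before N8-C4 along the path holds: along the path N8-C4 lags behind O6-C3.

What remains is the course of the path as a whole: the forecast that the path would run in one stage holds: the path runs in one stage.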